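In the nitrone `C/[CH:6]=[N+:9](/C)[O-:2]`, C6 carries a methyl group and one hydrogen and is double-bonded to N9. N9 carries a methyl group of its own and the oxygen O2, and the drawing puts a formal positive charge on N9 and a formal negative charge on O2. The chain C6, N9, O2 has C6 and O2 as its two ends. In the partner `CC[CH:4]=[S:8]`, C4 carries an ethyl group and one hydrogen and is double-bonded to S8, with no formal charge on either atom. The reaction as drawn is `C/[CH:6]=[N+:9](/C)[O-:2].CC[CH:4]=[S:8]>>CC[C@H:4]1[O:2][N:9](C)[C@H:6](C)[S:8]1`.

The step drawn here, read from left to right, is a 1,3-dipolar cycloaddition of a nitrone to a thiocarbonyl group.

Two bonds form, C6-S8 and O2-C4. C6-N9 drops to a single bond, and S8-C4 drops to a single bond. N9 stays joined to O2 and to its methyl group, and it is neutral in the drawn product. The product `CC[C@H:4]1[O:2][N:9](C)[C@H:6](C)[S:8]1` holds a five-membered ring of one sulfur, one oxygen, one nitrogen and two carbons. Three of the ring atoms come from the nitrone and two from its partner. C4 keeps its ethyl group and C6 its methyl group, and both carbons are drawn with a defined configuration in the ring. The transition state has the endo shape, with the ethyl group on C4 pointing to the side of N9, the middle atom of the dipole.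

The level is B3LYP-D3(BJ)/def2-SVP in the gas phase, the energies are given in electronic energy and a barrier is counted from the complex of the two partners, unless something else is named. The bond orders are of Wiberg's kind, in the IAO basis.

Where does the transition state lie? The transition state comes at 44% of the stretch of the path in which the bonds change. Turning to C6-S8 and O2-C4, the point at 44% of the stretch of the path in which the bonds change has an electronic energy at B3LYP-D3(BJ)/def2-SVP in the gas phase of 3.7 kcal/mol above the complex of the two partners, with 2.59 Å for C6-S8 (bond order 0.28), 2.00 Å for O2-C4 (0.40). How high is the barrier? The step has a barrier of 3.7 kcal/mol in electronic energy above the complex of the two partners at B3LYP-D3(BJ)/def2-SVP in the gas phase. Beside it stands a barrier of 4.8 kcal/mol in electronic energy above the complex of the two partners at ωB97M-V/def2-TZVP//B3LYP-D3(BJ)/def2-SVP in the gas phase. How far has the change in bond order gone at the transition state? The two forming bonds have made 33% of their change in bond order at the transition state, on average: by that measure (under 40% early, over 60% late) it is early; where it lies on the way, in per cent of the stretch, is another measure. The path has a single stage.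

What do the distances C6-S8 and O2-C4 show beyond the transition state? The point at 74% of the stretch of the path in which the bonds change has an electronic energy at B3LYP-D3(BJ)/def2-SVP in the gas phase of 3.7 kcal/mol below the complex of the two partners, with 2.31 Å for C6-S8 (bond order 0.61), 1.62 Å for O2-C4 (0.77). From the point at 74% of that stretch the energy has 13.3 kcal/mol yet to fall to the minimum at the product end of the path. The calculation gives a reaction energy that comes to -17.0 kcal/mol in electronic energy between the minima at the two ends of the path at B3LYP-D3(BJ)/def2-SVP in the gas phase.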